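`Br/[CH:4]=[CH:1]\[CH2:7][O:3][CH:8]=[CH2:9]`

Six atoms make up the ring in which the bonds change here: going round, C4, C1, C7, O3, C8 and C9, and at the transition state this ring has a boat shape. Note to self: the starting material, `[CH2:9]=[CH:8][O:3][CH2:7]/[CH:1]=[CH:4]\Br`, is an open-chain ether, so in it these atoms are a stretch of chain from C4 to C9, with the two ends unbonded. Labelled, it reads `Br/[CH:4]=[CH:1]\[CH2:7][O:3][CH:8]=[CH2:9]`. Walking along it: C4 carries the bromine atom and one hydrogen and is double-bonded to C1. C1 carries one hydrogen and is joined to C7, a methylene carbon. C7 is bonded to the ether oxygen, O3. On its other side O3 is bonded to C8, which carries one hydrogen and is double-bonded to C9, a methylene end. The bromine is drawn cis to C7 across the C4 double bond, and it is the one substituent on these atoms; everything else on them is hydrogen.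

Now what happens at them. C9-C4 forms, a new carbon-carbon bond joining the two ends of the chain. O3-C7 breaks, and the ether link is lost there. C8-O3 rises to a double bond, and C7-C1 rises to a double bond. C9-C8 drops to a single bond, and C1-C4 drops to a single bond.

The product is `C=C[C@H](Br)CC=O`, labelled `Br[C@H:4]([CH2:9][CH:8]=[O:3])[CH:1]=[CH2:7]`, an open-chain aldehyde. O3 ends up as the carbonyl oxygen on C8, which keeps its one hydrogen. C9 is now a methylene carbon between C8 and C4. The bromine stays on C4 throughout: a doubly bonded carbon in the reactant, a saturated one in the product. C4 keeps its hydrogen too and is a stereocentre as drawn, bearing bromine, hydrogen, C9 and C1. C1 and C7 make up a vinyl group on C4, with C7 as its methylene end.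

This reaction's class has a card, which rests on 49 reactions of our own computing; each is, as drawn, a Claisen-type [3,3]-sigmatropic rearrangement of an allyl vinyl or allyl aryl ether, sulfide or amine, and has a path that joins its two ends; all of them are computed here along the path that passes through a boat-shaped saddle point, start from a 6-substituted allyl vinyl ether, and vary in the (Z) group on the end carbon of the allyl part. A barrier counts from the minimum at the reactant end of the path; all energies are electronic, at ωB97M-V/def2-TZVP//B3LYP-D3(BJ)/def2-SVP in the gas phase. On the card the middle eight tenths of the barriers run from 37.4 kcal/mol to 41.1 kcal/mol, around a median of 39.8 kcal/mol. Tried on its own members, each left out in turn, the median of the others misses the calculated barrier by 1.4 kcal/mol on the mean; 82% of these estimates lie within two kcal/mol. For this reaction the estimate, the median of the other members, is 39.6 kcal/mol. The calculation gives a barrier of 42.2 kcal/mol. This barrier lies over the upper end of the span in which eight of ten of the card's barriers lie. At 2.6 kcal/mol too low, the estimate's miss is larger than the card's mean error of 1.4 kcal/mol. At the saddle point, for C9-C4 eight of ten of the card's reactions have 2.44 Å to 2.52 Å, the card estimates 2.49 Å, and the calculation gives 2.46 Å; for O3-C7 eight of ten of the card's reactions have 1.97 Å to 2.10 Å, the card estimates 2.03 Å, and the calculation gives 2.02 Å. By how far its bonds have changed, this is a central transition state.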